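The 3-methoxyphenyl member is drawn as `COc1cccc(C[S@H+:7][SiH2-:8])c1>>COc1cccc(C[S:7][SiH3:8])c1`, and the 4-methoxyphenyl member as `COc1ccc(C[S@@H+:7][SiH2-:8])cc1>>COc1ccc(C[S:7][SiH3:8])cc1`.

The pair shown is made of two reactions of a single class: each time, from left to right as drawn, a shift of a hydrogen from sulfur to silicon in the Lewis adduct of a silylene with a single thiol molecule, the second half of the insertion into the S-H bond, computed in the gas phase.

The single change between the two structures is the place of the methoxy group on the benzene ring. In the 3-methoxyphenyl member it stands meta to the ring carbon that carries the methylene group; in the 4-methoxyphenyl member it stands para to that carbon. Each left-hand side is one molecule with two formal charges on neighbouring atoms: S7 carries the positive charge and is bonded to the methylene carbon, to H7 and to Si8, and Si8 carries the negative charge and two hydrogens of its own. Each right-hand side is again one molecule, now free of formal charges: S7 is bonded to the methylene carbon and to Si8, and Si8 carries three hydrogens, the former H7 among them. In both members the right-hand side has the Si8-H7 bond, which the left-hand side lacks, and the S7-H7 bond is gone. The methoxy group sits on neither S7 nor Si8, and on no atom next to either of them: the benzene ring and the methylene carbon lie between the group and S7, and S7 lies between the group and Si8.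

The structures of reactants and products were optimised once, at B3LYP-D3(BJ)/def2-SVP, and both levels use them; which member has the lower, that is the more negative, reaction energy is said only for differences above 1.0 kcal/mol; both reaction energies are defined alike: the difference between the reactant and the product, each at its lowest located minimum, with the left-hand side subtracted; neither the kind of energy nor the medium changes: each number is an electronic reaction energy in the gas phase. At M06-2X/def2-TZVP the reaction energy of the 3-methoxyphenyl member is -46.6 kcal/mol and that of the 4-methoxyphenyl member -45.4 kcal/mol; the two differ by 1.2 kcal/mol, with the 3-methoxyphenyl member the lower. At ωB97M-V/def2-TZVP, -46.1 kcal/mol is computed as the reaction energy of the 3-methoxyphenyl member, -44.9 kcal/mol as that of the 4-methoxyphenyl member, so that the 3-methoxyphenyl member lies 1.2 kcal/mol lower. Run the 4-methoxyphenyl member's reaction forwards and the 3-methoxyphenyl member's backwards, on paper: the energy of that exchange is the 4-methoxyphenyl member's reaction energy less the 3-methoxyphenyl member's. Putting ωB97M-V/def2-TZVP in place of M06-2X/def2-TZVP shifts the 3-methoxyphenyl member's reaction energy by +0.5 kcal/mol and the 4-methoxyphenyl member's by +0.5 kcal/mol; the difference is +1.2 kcal/mol both times: unchanged to the tenth. The count for this class covers 123 pairs built from 117 reactions: signs aside, the median is 0.6 kcal/mol for a reaction energy's shift and 0.1 kcal/mol for a difference's change, and 0.3 kcal/mol bounds the change in eight pairs out of ten; ranking is possible at M06-2X/def2-TZVP for 66 pairs: at ωB97M-V/def2-TZVP the ranking comes out the same in 60, opposite in none, too close to call in 6; this pair is one of the pairs counted for the class. For a pair of the class that was not counted, estimate the difference at ωB97M-V/def2-TZVP by the one at M06-2X/def2-TZVP; eight times out of ten the two lie within 0.3 kcal/mol; the ranking is kept in 60 of 66 ranked pairs; a difference changes by 0.1 kcal/mol in the median, a reaction energy on its own shifts by 0.6 kcal/mol: at least twice as much; whether either level is right in itself, these counts do not say. The rule holds exactly here: the difference is the same to the tenth at both settings; at M06-2X/def2-TZVP as at ωB97M-V/def2-TZVP, the lower reaction energy belongs to the 3-methoxyphenyl member.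

How often such an estimate holds was counted on some computed cases of the class; for further cases it may hold less often.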